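Student: Here is the step: `C[C:10]1=[CH:3][CH2:9][S:2](=O)(=O)[CH2:6][CH:1]=[C:8]1C(=O)C(F)(F)F>>C/[C:10]([CH:3]=[CH2:9])=[C:8](\C(=O)C(F)(F)F)[CH:1]=[CH2:6].O=[S:2]=O`. Which bonds have to be made and which broken, and what is each molecule on the two sides?

Tutor: The two bonds that have to break are C9-S2 and C6-S2, and both of them belong to S2. The bonds to be made are double bonds in the carbon chain, and we will come to them once the molecules are in front of us. As drawn, from left to right, this step is a cheletropic loss of sulfur dioxide from a 2,7-dihydrothiepine 1,1-dioxide to a hexa-1,3,5-triene whose middle double bond is cis along the chain. In the triene that forms, the chain runs cis through the middle double bond, so the two other groups on that bond, one of them a methyl group, stand cis to each other; whether the bond is labelled E or Z depends only on the priority ranks of its groups.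

Start on the left. The reactant `C[C:10]1=[CH:3][CH2:9][S:2](=O)(=O)[CH2:6][CH:1]=[C:8]1C(=O)C(F)(F)F` is a seven-membered ring built from S2 and six carbons. S2 carries two doubly bonded oxygens and stands between the methylene carbons C9 and C6. From C9 the ring runs to C3, then C10, then C8, then C1, and on to C6. As drawn, its two double bonds are C3-C10 and C8-C1, and C3 and C1 each carry one hydrogen. C10 bears a methyl group. C8 bears a trifluoroacetyl group, a ketone carbonyl with a trifluoromethyl group on it.

The right side holds two separate molecules. One is sulfur dioxide, `O=[S:2]=O`, where the two oxygens are the sole partners of S2. The other is the open chain `[CH2:9]=[CH:3]/[C:10](C)=[C:8](\[CH:1]=[CH2:6])C(=O)C(F)(F)F`, six carbons long, with C9 and C6 as its methylene ends. Every bond on the right joins atoms that are already joined on the left. C9-C3, C10-C8 and C1-C6 each rise to a double bond, and C3-C10 and C8-C1 each drop to a single bond.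

Both levels are run on one set of geometries, from B3LYP-D3(BJ)/def2-SVP; each reaction energy is taken between the separate, relaxed molecules of the two sides; the energies are electronic, in the gas phase. This step's reaction energy reads 9.0 kcal/mol at B3LYP/def2-SVP and 17.4 kcal/mol at B3LYP-D3(BJ)/def2-SVP; the shift is +8.4 kcal/mol. For this class (137 counted steps), shifts run from +8.4 kcal/mol to +9.9 kcal/mol in eight cases of ten, with a median of +8.9 kcal/mol; among those counted, this step lies at the lower end of that span. With a further step of this class in hand, add 8.9 kcal/mol to the value at B3LYP/def2-SVP, and the result estimates its reaction energy at B3LYP-D3(BJ)/def2-SVP, usually to within 1.0 kcal/mol, as far as that span reaches from the median; what the margin covers is the shift's spread among the counted steps, not the error of either level. For this step the rule yields 9.0 kcal/mol plus 8.9 kcal/mol, that is 17.9 kcal/mol; the value computed at B3LYP-D3(BJ)/def2-SVP is 17.4 kcal/mol, a gap of 0.5 kcal/mol, inside the margin.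

How often such an estimate holds was counted on some computed cases of the class; for further cases it may hold less often.

This step's reaction energy is better taken from ωB97M-V/def2-TZVP, which on the same geometries gives +25.1 kcal/mol.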